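Take the step as drawn: `Fc1ccc([C:3]#[N+:7][CH2-:9])cc1.c1ccc([C:4]#[CH:6])nc1>>Fc1ccc([C:3]2=[N:7][CH2:9][CH:6]=[C:4]2c2ccccn2)cc1`. What sits on the reacting atoms? C3 carries a fluorophenyl group and is triply bonded to N7, which has the formal positive charge, and C9 is a methylene end with the formal negative charge. In the other molecule, C4 carries a pyridine ring, joined through the ring carbon next to the ring nitrogen, and C6 is the terminal alkyne carbon with its hydrogen. Which bonds have to form? C3-C4 and C9-C6 are the two new bonds. As drawn, from left to right, this step is a 1,3-dipolar cycloaddition of a nitrile ylide to an alkyne. The product has a five-membered ring with one nitrogen in it, and the fluorophenyl group and the pyridine ring stand on neighbouring carbons.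

A sceptic asks where any barrier comes from before accepting it. The saddle point and the minima on both sides were optimised at B3LYP-D3(BJ)/def2-SVP, and every other level here is a single point on those structures. How high is the barrier at each level? And what separates each level from the geometry's own?

What follows is electronic energy at B3LYP-D3(BJ)/def2-SVP in the gas phase wherever nothing else is named, with each barrier counted from the separated molecules. What does it cost to reach the saddle point? The calculation finds a barrier in electronic energy above the separated molecules at B3LYP-D3(BJ)/def2-SVP in the gas phase that comes to 2.3 kcal/mol. Is that number tied to its level? A second level on the same structures brings a barrier in electronic energy above the separated molecules at B3LYP/def2-SVP//B3LYP-D3(BJ)/def2-SVP in the gas phase that comes to 13.5 kcal/mol. A third level brings a barrier in electronic energy above the separated molecules at ωB97X-D/def2-SVP//B3LYP-D3(BJ)/def2-SVP in the gas phase that comes to 5.5 kcal/mol. The fourth level brings a barrier in electronic energy above the complex of the two partners at PBE0-D3(BJ)/def2-SVP//B3LYP-D3(BJ)/def2-SVP in the gas phase that comes to 9.2 kcal/mol and a barrier in electronic energy above the separated molecules at PBE0-D3(BJ)/def2-SVP//B3LYP-D3(BJ)/def2-SVP in the gas phase that comes to 1.4 kcal/mol. One caution: in a basis of this size each partner borrows the other's basis functions once the two are close, which lowers the complex and the transition state by a few kcal/mol against the separated molecules (basis-set superposition).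

Now the reaction energies, since a barrier alone leaves the end of the path open. The geometry's own level comes with a reaction energy in electronic energy between the separate, relaxed molecules of the two sides at B3LYP-D3(BJ)/def2-SVP in the gas phase that comes to -93.0 kcal/mol. In the same order of levels, next stand a reaction energy in electronic energy between the separate, relaxed molecules of the two sides at B3LYP/def2-SVP//B3LYP-D3(BJ)/def2-SVP in the gas phase that comes to -83.9 kcal/mol and a reaction energy in electronic energy between the separate, relaxed molecules of the two sides at ωB97X-D/def2-SVP//B3LYP-D3(BJ)/def2-SVP in the gas phase that comes to -101.2 kcal/mol. The fourth level gives a reaction energy in electronic energy between the separate, relaxed molecules of the two sides at PBE0-D3(BJ)/def2-SVP//B3LYP-D3(BJ)/def2-SVP in the gas phase that comes to -103.9 kcal/mol.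

That leaves the barriers measured against the geometry's own level. Taking the levels in the same order, from B3LYP-D3(BJ)/def2-SVP to B3LYP/def2-SVP//B3LYP-D3(BJ)/def2-SVP the barrier, counted from the separated molecules, rises by 11.2 kcal/mol; both barriers are in electronic energy in the gas phase. Next, from B3LYP-D3(BJ)/def2-SVP to ωB97X-D/def2-SVP//B3LYP-D3(BJ)/def2-SVP the barrier, counted from the separated molecules, rises by 3.2 kcal/mol; both barriers are in electronic energy in the gas phase. For the fourth level, from B3LYP-D3(BJ)/def2-SVP to PBE0-D3(BJ)/def2-SVP//B3LYP-D3(BJ)/def2-SVP the barrier, counted from the separated molecules, moves by 0.9 kcal/mol, which counts as about the same; both barriers are in electronic energy in the gas phase.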